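`O=[C:5]=[CH:9]Br.CC(C)[CH:4]=[O:2]`

Take the structures as drawn and start with what sits on the reacting atoms. In the first partner, C9 carries a bromine and a hydrogen, and a double bond joins it to C5, which has a second double bond to its own oxygen. In the second partner, C4 carries a hydrogen and an isopropyl group, and a double bond joins it to O2. On the left you have two double bonds in a row at C5, and on the right you have one carbon-oxygen double bond.

Written out with its labels, the step runs `O=[C:5]=[CH:9]Br.CC(C)[CH:4]=[O:2]>>CC(C)[C@H:4]1[C@@H:9](Br)[C:5](=O)[O:2]1`.

As drawn, from left to right, this step is a [2+2] cycloaddition of a ketene with a carbonyl compound to a beta-lactone.

What must change? Two bonds form, C9-C4 and C5-O2. C9-C5 drops to a single bond, and C4-O2 drops to a single bond. The product as drawn holds a four-membered ring, with the isopropyl group and the bromine on neighbouring ring carbons. O2 is the ring oxygen there, and C5 keeps its outer oxygen as a carbonyl group.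

What would you expect from these structures alone? One would expect the central ketene carbon C5 to be the site that accepts electron density first. The forecaster reasoned that the carbonyl oxygen O2 would attack it as the better donor. The bromine on C9 should make C5 still more electrophilic, and it should also make C9 a poorer nucleophile toward C4. The forecaster expected C5-O2 to lead along the path, with C9-C4 forming later. The forecaster argued that the gas phase would offer no solvent to stabilise the charge separation of such a transition state. It guessed a figure for the barrier above the complex of the two partners from that. The forecaster pictured C5-O2 as well on its way and C9-C4 as barely begun at the transition state. It concluded that the structure there would stand at a distance from the four-membered ring, so the transition state should be early. Past that point the forecaster expected the second bond to close in a distinct later phase, and it judged that the path would run in two stages through one transition state.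

Now turn to the calculation and walk along the path. The level is B3LYP-D3(BJ)/def2-SVP in the gas phase and the energies are given in electronic energy, unless something else is named; a barrier is counted from the complex of the two partners. The charges are IAO charges and the bond orders are of Wiberg's kind, in the IAO basis.

Where on the path does the transition state lie? The transition state comes at 45% of the stretch of the path in which the bonds change. Look at the two new bonds in the molecule at that spot. 45% into the stretch of the path in which the bonds change, the electronic energy at B3LYP-D3(BJ)/def2-SVP in the gas phase stands at 23.5 kcal/mol above the complex of the two partners; C9-C4 is 2.50 Å long (bond order 0.30), C5-O2 is 1.57 Å long (0.64). Which of the two stands nearer its final state there? C5-O2 is further along than C9-C4 at the transition state.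

How high is that saddle point? It carries a barrier in electronic energy above the complex of the two partners at B3LYP-D3(BJ)/def2-SVP in the gas phase that comes to 23.5 kcal/mol, with a barrier in electronic energy above the complex of the two partners at ωB97M-V/def2-TZVP//B3LYP-D3(BJ)/def2-SVP in the gas phase that comes to 26.7 kcal/mol beside it. On the height of the barrier, the blind forecast of 25.0 kcal/mol for the barrier in electronic energy above the complex of the two partners at B3LYP-D3(BJ)/def2-SVP in the gas phase was 1.5 kcal/mol too high, which counts as a hit. And its place on the path? The blind forecast that the transition state would be early does not hold: judged by how far the bond changes have come, the transition state is central.

Do the two bonds change together or one after the other? C5-O2 is half changed at 38% of the stretch of the path in which the bonds change, and C9-C4 is half changed at 58% of that stretch. Concerning the sequence, the blind forecast that C5-O2 would change before C9-C4 along the path holds: along the path C5-O2 changes before C9-C4. And the shape of the path as a whole? The forecast that the path would run in two stages does not hold: the path runs in one stage.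

Now look at the same two bonds again on the other side of the saddle point. 74% into the stretch of the path in which the bonds change, the electronic energy at B3LYP-D3(BJ)/def2-SVP in the gas phase stands at 12.5 kcal/mol above the complex of the two partners; C9-C4 is 2.09 Å long (bond order 0.70), C5-O2 is 1.42 Å long (0.90). The point at 74% of that stretch is not the path's end: its energy stands 45.6 kcal/mol above the minimum at the product end of the path. The calculation gives a reaction energy in electronic energy between the minima at the two ends of the path at B3LYP-D3(BJ)/def2-SVP in the gas phase that comes to -33.1 kcal/mol.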